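Which bonds have to be made and broken between the labelled atoms here? The drawing has them: `CO[C:5]([C:7](=[OH+])[C:6](Cl)=[CH2:4])=[CH2:2]>>CO[C:5]1=[C:7](O)[C+:6](Cl)[CH2:4][CH2:2]1`. As drawn, from left to right, this step is a Nazarov cyclisation.

One new bond has to be made: C4-C2, between the two methylene ends of the chain. No atom leaves, and every atom of the reactant is still there in the product. C4-C6 drops to a single bond. C5-C2 drops to a single bond as well.

Read the reactant along its carbon chain: C2, C5, C7, C6, C4. That is a chain of five carbons with a carbon-carbon double bond at either end and C7 in the middle. The molecule is a cation: C7 is a ketone carbon whose oxygen has been protonated, and the positive charge is drawn on that oxygen. C2 and C4 are plain methylene ends, with two hydrogens each and no other group. The substituents stand one atom in from those ends. C5 carries a methoxy group and C6 carries a chlorine. The two arms of the chain differ, then: the carbon next to C2 has an oxygen on it, and the carbon next to C4 has a chlorine on it.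

The product is a five-membered carbon ring, closed through C4-C2. In that ring C2 and C4 are neighbouring methylene groups, and each is still bonded to its old partner, C5 and C6 respectively. The ring has one drawn carbon-carbon double bond, with the methoxy group on one of its carbons and a hydroxyl group on the other. That hydroxyl group is the protonated oxygen of the reactant, still on C7. The product is still a cation, and its positive charge is drawn on C6, the ring carbon that keeps the chlorine.

That is the whole account of the drawn change: a new bond at the methylene ends, single bonds where those ends had double bonds, a double bond where C5-C7 was single, a single bond where C7 had a double bond to oxygen, and the positive charge drawn on oxygen in the reactant and on C6 in the product.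

At B3LYP-D3(BJ)/def2-SVP in the gas phase: electronic energies, counted from the minimum at the reactant end of the path; a bond's progress is the share made of its change in Wiberg bond order between the path's two ends. 7.3 kcal/mol is the barrier, -38.0 kcal/mol the reaction energy. The saddle point has C4-C2 at 2.41 Å (bond order 0.33). The 134 steps of its class, computed alike, have a median of 40% for how far the forming bond has come at the saddle point, and eight of ten lie between 33% and 50%; here it is 28%: this step lies under the lower end of that span. Halved at the median of their reaction energies, -5.8 kcal/mol, these steps show a median of 36% at the saddle points of the half with the lower reaction energies and of 46% in the other half: in this class the bonds have come less far at the saddle points of the steps with the lower reaction energies; this step is of the half with the lower reaction energies. Over 154 classes computed alike the classes' saddle points lie at a median of 26% in the most downhill third of the classes, by their median reaction energies (-108.0 kcal/mol to -35.0 kcal/mol), of 39% in the middle third and of 51% in the third at the uphill end (-10.0 kcal/mol to +38.3 kcal/mol); this step's class, at -5.8 kcal/mol, stands in the last third; for related steps textbooks know this direction, the more downhill the earlier the saddle point, as the Hammond postulate. On a next step of this step's class allow for 10 points to either side of the class's median: eight of ten or more of its steps lie within that; less far the lower that next step's reaction energy.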